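`O=C[C@@H]1[O:3][CH2:8][CH2:4]1`

Three bonds have to be dealt with in this step: C4-C8 breaks, C8-H8 breaks, and C4-H8 forms. That can be read straight off the labelled reaction, `O=C[C@@H]1[O:3][CH2:8][CH2:4]1>>O=C[C@H]([O+:3]=[CH-:8])[CH3:4]`. The reactant `O=C[C@@H]1[O:3][CH2:8][CH2:4]1` is a four-membered ring holding O3, C8, C4 and the carbon that carries the aldehyde group. In the product `O=C[C@H]([O+:3]=[CH-:8])[CH3:4]` that ring is open. C4 has become a methyl group, and C8 stays attached to O3 alone, drawn with a negative formal charge next to a positive one on O3. H8 therefore travels from C8 to its neighbour C4 in the same step in which these two carbons part. At the saddle point the reacting atoms C4, C8 and H8 form a ring of three atoms.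

What must be known before any height is quoted? It must be known where the structures come from. The saddle point and the minima on both sides of it were optimised at B3LYP-D3(BJ)/def2-SVP in the gas phase, and every other level is a single point on those geometries. A convention is needed as well: energies are given in electronic energy at B3LYP-D3(BJ)/def2-SVP in the gas phase, unless something else is named, and a barrier is counted from the minimum at the reactant end of the path.

How high is the climb at the level of the geometries, and how far does that number move when the functional and the basis set are exchanged? Does the dispersion term matter for a molecule of this size? The calculation gives the whole row at once: on the geometries optimised at B3LYP-D3(BJ)/def2-SVP, the saddle point's and those of the minima on both sides, the barrier in electronic energy above the minimum at the reactant end of the path in the gas phase comes to 87.1 kcal/mol at B3LYP/def2-SVP, 87.9 kcal/mol at M06-2X/def2-TZVP, 87.1 kcal/mol at ωB97M-V/def2-TZVP and 86.8 kcal/mol at B3LYP-D3(BJ)/def2-SVP.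

A sceptic then asks where the path ends. Is the open form a place of rest, or does it lie high above the ring? For the level of the geometries the calculation gives a reaction energy of 47.2 kcal/mol in electronic energy between the minima at the two ends of the path at B3LYP-D3(BJ)/def2-SVP in the gas phase. Removing the dispersion term leaves a reaction energy of 47.2 kcal/mol in electronic energy between the minima at the two ends of the path at B3LYP/def2-SVP//B3LYP-D3(BJ)/def2-SVP in the gas phase. The next functional in the row yields a reaction energy of 48.0 kcal/mol in electronic energy between the minima at the two ends of the path at M06-2X/def2-TZVP//B3LYP-D3(BJ)/def2-SVP in the gas phase. The remaining one yields a reaction energy of 47.4 kcal/mol in electronic energy between the minima at the two ends of the path at ωB97M-V/def2-TZVP//B3LYP-D3(BJ)/def2-SVP in the gas phase.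

What remains is the size of the shifts in the barrier against the level of the geometries. On the dispersion term, at B3LYP-D3(BJ)/def2-SVP, in electronic energy, the D3(BJ) dispersion term moves the barrier, counted from the minimum at the reactant end of the path, by 0.3 kcal/mol, which counts as about the same. On the change of functional and basis set, going from B3LYP-D3(BJ)/def2-SVP to ωB97M-V/def2-TZVP//B3LYP-D3(BJ)/def2-SVP, in electronic energy in the gas phase, moves the barrier, counted from the minimum at the reactant end of the path, by 0.3 kcal/mol, which counts as about the same.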